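A forecaster working blind had the structures, the list of bonds that change, the level of theory, the medium and the question asked in front of it, but it saw no number from the calculation: no energy, no length, no bond order and no charge. The reaction as drawn is `CO[C:10]1=[C:8](C#N)[C:5](=[O:4])[C:6](=[O:3])[O:1]1>>CO[C:10]([C:8](C#N)=[C:5]=[O:4])=[O:1].[C-:6]#[O+:3]`. As drawn, from left to right, this step is a loss of carbon monoxide from a furan-2,3-dione to an alpha-oxoketene.

The drawing alone shows a five-membered ring made of O1, C6, C5, C8 and C10. C6 carries the carbonyl oxygen O3 and C5 carries the carbonyl oxygen O4, while the cyano group stands on C8 and the methoxy group on C10. The two bonds that break are O1-C6 and C6-C5, both at C6, so this carbon leaves with O3 as carbon monoxide. The remaining four ring atoms open into a chain. In that chain O1-C10 rises to a double bond, C5-C8 rises to a double bond, and C8-C10 drops to a single bond, while in the departing carbon monoxide C6-O3 rises to a triple bond.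

The forecaster pictured both bonds breaking at once, with the electrons moving around the ring in a cyclic fashion. The forecaster argued that the methoxy oxygen would ease the change of the enol ether into an ester. It reasoned that the cyano group on C8 would stabilise the developing ketene. The forecaster judged that the great stability of carbon monoxide would help on the product side, and that the barrier would be moderate for the cleavage of two bonds. The forecaster reasoned that the carbon-carbon bond between the two carbonyl carbons would be intrinsically weak and would stretch readily. It argued that partial double-bond character from the lone pair of the ring oxygen would keep O1-C6 shorter. The forecaster expected C6-C5 to be well stretched and O1-C6 to lag behind it. It concluded that neither bond would be entirely gone at the transition state, and that this structure would sit roughly midway between the two sides.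

The calculation starts from the closed ring, with O1-C6 at 1.43 Å at the reactant end of the path and C6-C5 at 1.56 Å. Its saddle point has a single imaginary frequency of 215i cm-1. In that motion, of the stretching of the two breaking bonds in the imaginary mode, C6-C5 makes up 73%. The optimised structure of the saddle point has O1-C6 at 2.16 Å at the transition state. The forecast of 1.75 Å for O1-C6 is 0.41 Å shorter than the calculated value. The second breaking bond appears there as C6-C5 at 2.05 Å. The forecast of 2.05 Å for C6-C5 is exactly the calculated value and counts as a hit.

The next question is how much energy this structure costs. For everything that comes, unless something else is named, an energy here is an electronic energy at ωB97M-V/def2-TZVP on geometries from B3LYP-D3(BJ)/def2-SVP in the gas phase and a barrier is counted from the reactant at its lowest located minimum. Between the two sides of the equation the calculation places a reaction energy of 5.3 kcal/mol between the separate, relaxed molecules of the two sides, in electronic energy at ωB97M-V/def2-TZVP//B3LYP-D3(BJ)/def2-SVP in the gas phase. The climb to the saddle point comes out as a barrier of 17.2 kcal/mol above the reactant at its lowest located minimum, in electronic energy at ωB97M-V/def2-TZVP//B3LYP-D3(BJ)/def2-SVP in the gas phase. The blind forecast of 34.0 kcal/mol for the barrier in electronic energy above the reactant at its lowest located minimum at ωB97M-V/def2-TZVP//B3LYP-D3(BJ)/def2-SVP in the gas phase lies 16.8 kcal/mol over the calculated value.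

What remains is the look of the transition state, and for that question the bond orders are of Wiberg's kind, in the IAO basis and the charges are IAO charges, at B3LYP-D3(BJ)/def2-SVP. The bond order of O1-C6 at the transition state, 0.19, is smaller than that of C6-C5, 0.38. O1-C6 has covered 80% of the way to its product bond order at the transition state, and C6-C5 has covered 57% of the way to its product bond order. The forecast that O1-C6 would lag behind C6-C5 does not hold. The two breaking bonds have made 68% of their change in bond order on average. Around the opening ring the same structure carries an O1-C10 bond order of 1.59, a C5-C8 bond order of 1.38 and a C8-C10 bond order of 1.07. The departing fragment shows a C6-O3 bond order of 2.44. The path takes the departing carbon from C6 with a charge of 0.47 e at the reactant end of the path to C6 with a charge of 0.29 e at the transition state. Along the path the bonds change in one stage, and along the path O1-C6 changes before C6-C5. The blind forecast that the transition state would be central does not hold: this is a late transition state.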